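Question: which bonds change in the step `C[N+:9](C)([C@@H:2](CCC(F)F)[CH3:5])[O-:7]>>FC(F)CC[CH:2]=[CH2:5].C[N:9](C)[OH:7]`, and what barrier does this step have? N9 carries a formal positive charge and bears two methyl groups, the oxygen O7 with its formal negative charge, and the carbon C2. C2 is a stereocentre that bears one hydrogen, the methyl carbon C5, and a three-carbon chain ending in a difluoromethyl group. The step drawn here, read from left to right, is a Cope elimination. The reacting atoms form one chain as drawn: O7 is bonded to N9, N9 to C2, C2 to C5, and C5 to H5, one of the three hydrogens of the methyl group. The H5-C5 bond breaks, and the new H5-O7 bond forms. The C2-N9 bond breaks in the same step. C5-C2 rises to a double bond. The products are the alkene `[CH2:5]=[CH:2]CCC(F)F`, in which C2 bears one hydrogen and the chain and C5 is a terminal methylene carbon, and dimethylhydroxylamine `C[N:9](C)[OH:7]`, in which O7 bears the former H5 and N9 carries no formal charge. The two barriers are taken from the reactant at its lowest located minimum; one level serves throughout, B3LYP-D3(BJ)/def2-SVP in the gas phase, for geometries and harmonic frequencies too; in this class one molecule passes through the saddle point. The energy that vibrations keep at absolute zero, the zero-point energy, differs between starting point and saddle point: that difference is added to the electronic barrier. This step's barrier goes from 20.5 kcal/mol in electronic energy to 15.9 kcal/mol with zero-point energy: by -4.6 kcal/mol. 86 steps counted for the class: a median correction of -4.3 kcal/mol, four in five between -4.8 kcal/mol and -3.6 kcal/mol; this step's correction lies inside that range. Once 4.3 kcal/mol was taken off, the electronic barrier came within the margin, 0.7 kcal/mol, of the barrier with zero-point energy in at least four of five counted steps; estimate a further step likewise. The rule's answer for this step is 16.2 kcal/mol, the calculated barrier 15.9 kcal/mol; they part by 0.3 kcal/mol: inside the margin. On the same geometries the more reliable ωB97M-V/def2-TZVP gives this step an electronic barrier of 28.4 kcal/mol.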